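Notes on one ring closure, for later use. The forecaster could see the structures, the bonds that change, the level and the medium. It could not see a single number of the calculation.

The step as drawn: `c1ccc(C[N:9](CCC[CH2:3][Br:6])[C@@H]2[C@H]3[C@@H]4C[C@@H]5[C@H]3[C@@]3(O)C[C@@H]6[C@H]([C@H]32)[C@H]4[C@H]56)cc1>>[C@@H]12[C@@H]([N+:9]3(Cc4ccccc4)[CH2:3]CCC3)[C@@H]3[C@@H]4[C@@H]5[C@H]2C[C@H]2[C@@H]5[C@@H]4C[C@@]3([C@@H]12)O.[Br-:6]`. In kind, the step is a ring closure in which an amine displaces bromide from its own chain.

Reading the left side: N9 carries three carbon groups, namely a benzyl group, a carbon of the polycyclic cage and a chain of four carbons. C3 is the chain carbon that carries Br6. The cage also bears a hydroxyl group. Reading the right side: the product is a cation with a five-membered ring, and bromide stands apart as the anion. N9-C3 forms and C3-Br6 breaks in the same step.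

The forecaster reasoned that charge would separate as a neutral amine became an ion pair. It argued that the developing ions would find no stabilisation in the gas phase. It reasoned that this should push the barrier up. The forecaster thought the four-carbon tether would help the closure, though less in electronic energy than one might hope. It assumed that the closing ring could not reach a linear nitrogen-carbon-bromine arrangement, and it expected some cost from that. The forecaster thought the cage hydroxyl group could make a weak hydrogen-bond contact with the departing bromide, and it expected only partial help from that. The forecaster expected a late transition state, with C3-Br6 well stretched before electrostatic attraction could stabilise the charge pair. It also expected N9-C3 to be fairly advanced, given that late character.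

Now the calculation. The origin of the energies and geometries is a neural network potential, OrbMol v2. Gas-phase electronic energy is meant, counted from the path's first minimum.

Height comes next. This ring closure has a barrier that comes to 25.8 kcal/mol. The blind forecast of 25.0 kcal/mol for the barrier was 0.8 kcal/mol too low. The path was followed from one starting conformer.

The same step carries a reaction energy that comes to -2.0 kcal/mol from the first minimum to the last, where the products remain together as an ion pair.

How far have the two bonds changed at the saddle point? The Wiberg bond orders were taken from GFN2-xTB. The saddle point shows a bond order of 0.32 for N9-C3 in the transition state and a bond order of 0.56 for C3-Br6. These bond orders put the transition state earlier than the forecaster expected.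

Now the forming bond, in two pictures. The product has N9-C3 measuring 1.53 Å at the product end of the path. The transition state has N9-C3 measuring 2.07 Å in the transition state. The forecast of 2.05 Å for N9-C3 was 0.02 Å too short.

Then the breaking bond, again in two pictures. The reactant has a C3-Br6 distance of 1.96 Å at the path's reactant end. The transition state has C3-Br6 measuring 2.50 Å in the transition state. The guess of 2.60 Å for C3-Br6 turned out 0.10 Å too long. The potential was fitted to ωB97M-V in def2-TZVPD.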